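On the board we have `CC[C:7](/[CH:1]=[N:9]/C(F)(F)F)=[N+:8]=[N-:4]>>CC[c:7]1[cH:1][n:9](C(F)(F)F)[n:4][n:8]1`, and we begin with what sits on the reacting atoms. C7 carries an ethyl group and the diazo unit, with N8 in the middle, formally positive, and N4 at the end, formally negative. C1 carries one hydrogen, is joined to C7 on one side and is double-bonded to N9 on the other. N9 carries the trifluoromethyl group. On the right of the arrow the ethyl group is still on C7 and the trifluoromethyl group is still on N9, and N4 and N9 are now bonded. One bond forms, N9-N4, and the five atoms C7, C1, N9, N4 and N8 make a ring.

As drawn, from left to right, this step is a ring closure of an alpha-diazoimine to a 1,2,3-triazole.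

We have two things to ask. How high is the barrier to closing N9-N4? And how far does that number differ from one level to another on the same structures? We can also ask the second question of the energy of the product against the reactant.

The saddle point and the minima on both sides are optimised at B3LYP-D3(BJ)/def2-SVP, and every other level we look at is a single point on those geometries. Let us fix the convention: unless something else is named, barriers are counted from the reactant at its lowest located minimum and given in electronic energy, in the gas phase, at B3LYP-D3(BJ)/def2-SVP. For the closure of N9-N4, the calculation finds an 11.6 kcal/mol barrier in electronic energy above the reactant at its lowest located minimum at B3LYP-D3(BJ)/def2-SVP in the gas phase.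

Now we go through the other levels, one functional after another. With the dispersion term left off, the first single point gives an 11.7 kcal/mol barrier in electronic energy above the reactant at its lowest located minimum at B3LYP/def2-SVP//B3LYP-D3(BJ)/def2-SVP in the gas phase. A change of basis set brings a 10.9 kcal/mol barrier in electronic energy above the reactant at its lowest located minimum at B3LYP/6-31G(d)//B3LYP-D3(BJ)/def2-SVP in the gas phase. On that basis set, the next single point comes to a 13.9 kcal/mol barrier in electronic energy above the reactant at its lowest located minimum at M06-2X/6-31G(d)//B3LYP-D3(BJ)/def2-SVP in the gas phase. Returning to the basis set of the optimisation, we write down an 11.3 kcal/mol barrier in electronic energy above the reactant at its lowest located minimum at PBE0-D3(BJ)/def2-SVP//B3LYP-D3(BJ)/def2-SVP in the gas phase. The last single point yields an 11.9 kcal/mol barrier in electronic energy above the reactant at its lowest located minimum at ωB97X-D/def2-SVP//B3LYP-D3(BJ)/def2-SVP in the gas phase.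

Now the other end of the path, taken in the same order. The step as drawn comes with a -9.3 kcal/mol reaction energy in electronic energy between the reactant and the product, each at its lowest located minimum at B3LYP-D3(BJ)/def2-SVP in the gas phase. The two levels next in line give a -9.1 kcal/mol reaction energy in electronic energy between the reactant and the product, each at its lowest located minimum at B3LYP/def2-SVP//B3LYP-D3(BJ)/def2-SVP in the gas phase and a -10.1 kcal/mol reaction energy in electronic energy between the reactant and the product, each at its lowest located minimum at B3LYP/6-31G(d)//B3LYP-D3(BJ)/def2-SVP in the gas phase. The remaining three give a -15.1 kcal/mol reaction energy in electronic energy between the reactant and the product, each at its lowest located minimum at M06-2X/6-31G(d)//B3LYP-D3(BJ)/def2-SVP in the gas phase, a -15.3 kcal/mol reaction energy in electronic energy between the reactant and the product, each at its lowest located minimum at PBE0-D3(BJ)/def2-SVP//B3LYP-D3(BJ)/def2-SVP in the gas phase and a -15.8 kcal/mol reaction energy in electronic energy between the reactant and the product, each at its lowest located minimum at ωB97X-D/def2-SVP//B3LYP-D3(BJ)/def2-SVP in the gas phase.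

How far does each barrier stand from the one at the level of the optimisation? We begin with the dispersion term: at B3LYP-D3(BJ)/def2-SVP, in electronic energy, the D3(BJ) dispersion term moves the barrier, counted from the reactant at its lowest located minimum, by 0.1 kcal/mol: the two values count as about the same. Next in our order, going from B3LYP-D3(BJ)/def2-SVP to B3LYP/6-31G(d)//B3LYP-D3(BJ)/def2-SVP, in electronic energy in the gas phase, moves the barrier, counted from the reactant at its lowest located minimum, by 0.7 kcal/mol: the two values count as about the same. Then, going from B3LYP-D3(BJ)/def2-SVP to M06-2X/6-31G(d)//B3LYP-D3(BJ)/def2-SVP, in electronic energy in the gas phase, raises the barrier, counted from the reactant at its lowest located minimum, by 2.3 kcal/mol. The next entry on the board reads like this: going from B3LYP-D3(BJ)/def2-SVP to PBE0-D3(BJ)/def2-SVP//B3LYP-D3(BJ)/def2-SVP, in electronic energy in the gas phase, moves the barrier, counted from the reactant at its lowest located minimum, by 0.3 kcal/mol: the two values count as about the same. We close the list with the remaining level: going from B3LYP-D3(BJ)/def2-SVP to ωB97X-D/def2-SVP//B3LYP-D3(BJ)/def2-SVP, in electronic energy in the gas phase, moves the barrier, counted from the reactant at its lowest located minimum, by 0.3 kcal/mol: the two values count as about the same.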